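A: Start at the reactant end, with every bond still as drawn. The molecule is `C[C@@H](O)[C@@H]1[NH:4][CH2:8]1`, a three-membered ring of two carbons and one nitrogen. One ring carbon carries the side chain with the hydroxyl group and a methyl end. The other ring carbon is C8, a methylene, and it is bonded directly to N4.

B: And the product?

A: `C[C@@H](O)[C@@H]1[NH2+:4][CH-:8]1`. H8 has left C8 and sits on N4. As drawn, N4 now bears two hydrogens and a positive formal charge, and C8 keeps one hydrogen and a negative formal charge. The ring itself is still closed in the drawing.

B: So the list of changes is short.

A: Two entries. N4-H8 forms. C8-H8 breaks. The hydrogen moves between two atoms that are neighbours in the ring.

B: Then my questions. How high is the barrier? Where in the stretch of bond change does the transition state lie? And what do the two bonds to H8 look like on either side of it?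

A: Two conventions before any value. For the energies, unless something else is named, an energy here is an electronic energy at B3LYP-D3(BJ)/def2-SVP in the gas phase, and a barrier is counted from the minimum at the reactant end of the path. For the bonds, bond orders are Wiberg bond orders in the IAO basis.

B: Take a point close to the start of the stretch. Look at H8 and its two partners there.

A: In the calculation, 11% into the stretch of the path in which the bonds change, the electronic energy at B3LYP-D3(BJ)/def2-SVP in the gas phase stands at 51.8 kcal/mol above the minimum at the reactant end of the path; N4-H8 is 1.57 Å long (bond order 0.09), C8-H8 is 1.13 Å long (0.84).

B: Noted. Is there any stop on the way, or one pass only?

A: On that, the path has a single stage.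

B: Where does each bond reach its midpoint of change?

A: The computed path says that N4-H8 is half changed at 46% of the stretch of the path in which the bonds change, and C8-H8 is half changed at 45% of that stretch.

B: I leave those two values side by side. Now the top of the path.

A: According to the computed profile, the transition state comes at 55% of that stretch. As for its character, judged by how far the bond changes have come, the transition state is late.

B: And the height there?

A: The saddle point stands for a 71.9 kcal/mol barrier in electronic energy above the minimum at the reactant end of the path at B3LYP-D3(BJ)/def2-SVP in the gas phase. On the same geometries, the second method yields a 70.1 kcal/mol barrier in electronic energy above the minimum at the reactant end of the path at ωB97M-V/def2-TZVP//B3LYP-D3(BJ)/def2-SVP in the gas phase.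

B: Then one look beyond the top. What matters to me is how the former H8 is held by N4 there, what remains between H8 and C8, and where the energy stands.

A: On the product side of the saddle point, 75% into the stretch of the path in which the bonds change, the electronic energy at B3LYP-D3(BJ)/def2-SVP in the gas phase stands at 70.6 kcal/mol above the minimum at the reactant end of the path; N4-H8 is 1.05 Å long (bond order 0.74), C8-H8 is 1.63 Å long (0.15).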